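How high is the barrier for the step `C[C:3](C)=[O+:2][CH2:1][C@H:9](C(F)(F)F)[CH:6]=[CH2:5]>>C[C:3](C)([CH2:5]/[CH:6]=[CH:9]/C(F)(F)F)[O+:2]=[CH2:1]`, and what does its transition state look like?

The forecaster thought that this cationic rearrangement should be intrinsically easy. It reasoned that the positive charge on oxygen would be carried smoothly through the transition state.

Before we go further, read the drawing with me. As drawn, from left to right, this step is a gas-phase 2-oxonia-Cope rearrangement of an isolated homoallyl oxocarbenium ion. The C1-C9 bond breaks and a new C3-C5 bond forms. C3-O2 drops to a single bond and O2-C1 rises to a double bond. In the same step, C6-C5 drops to a single bond and C9-C6 rises to a double bond. The trifluoromethyl group sits on C9, and two methyl groups sit on C3. At the transition state the reacting atoms form a ring of six atoms, and its shape is a boat.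

Now back to the forecast. The boat should add a penalty from eclipsing and lone-pair repulsion, so the barrier should sit above the easiest cases. The forecaster expected the trifluoromethyl group to raise the cost of breaking C1-C9, since C9 would carry partial cationic character. It reasoned that a well-stabilized dialkyl oxocarbenium at C3 would give way to a bare methylene oxocarbenium at C1. That change should make the step uphill, push the transition state toward the product side and stretch the breaking bond further. The forecaster expected the two methyl groups to hinder the approach of C5, and it reasoned that the forming bond would stay comparatively long. The forecaster concluded that these effects would settle the barrier, and that the transition state would be central, with two partial bonds of comparable length.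

Now to the calculation, and to the height of the climb. Barriers are counted from the minimum at the reactant end of the path; unless something else is named they are given in electronic energy, in the gas phase, at ωB97M-V/def2-TZVP//B3LYP-D3(BJ)/def2-SVP. For the step as a whole the calculation gives a reaction energy of 17.1 kcal/mol in electronic energy between the minima at the two ends of the path at ωB97M-V/def2-TZVP//B3LYP-D3(BJ)/def2-SVP in the gas phase. The saddle point stands at a 24.8 kcal/mol barrier in electronic energy above the minimum at the reactant end of the path at ωB97M-V/def2-TZVP//B3LYP-D3(BJ)/def2-SVP in the gas phase. The blind forecast of 18.0 kcal/mol for the barrier in electronic energy above the minimum at the reactant end of the path at ωB97M-V/def2-TZVP//B3LYP-D3(BJ)/def2-SVP in the gas phase lies 6.8 kcal/mol under the calculated value.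

Next comes the new bond. The finished bond has a C3-C5 distance of 1.55 Å at the product end of the path, and the optimised saddle point has a C3-C5 distance of 1.65 Å at the transition state. The forecast of 2.25 Å for C3-C5 is 0.60 Å longer than the calculated value.

Then the bond that breaks. It begins with a C1-C9 distance of 1.53 Å at the reactant end of the path, and the saddle point has a C1-C9 distance of 1.91 Å at the transition state. The forecast of 2.15 Å for C1-C9 is 0.24 Å longer than the calculated value.

How far has each bond come? Charges are IAO charges and bond orders are Wiberg bond orders in the IAO basis, at B3LYP-D3(BJ)/def2-SVP. The saddle point carries a C3-C5 bond order of 0.83 at the transition state and a C1-C9 bond order of 0.54. C3-C5 stands at 86% of its change in bond order, and C1-C9 stands at 46% of its change in bond order. At the transition state, C3-C5 is further along than C1-C9. Around the oxygen, the structure has an O2-C1 bond order of 1.20 at the transition state beside a C3-O2 bond order of 0.93. Along the carbon chain, it has a C9-C6 bond order of 1.39 beside a C6-C5 bond order of 1.17. The two forming and breaking bonds have made 66% of their change in bond order on average. The blind forecast that the transition state would be central does not hold: this is a late transition state.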